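Notes to self on the ring closure of `C/[N:7]=[C:2](N)/[C:9](C)=[CH:5]/O`. Start with what sits where. N7 carries a methyl group and is double-bonded to C2. C2 bears the amino group and is joined to C9. C9 carries a methyl group and is double-bonded to C5. C5 is the end of the chain, with one hydrogen and the hydroxyl group on it. The four labelled atoms make an open chain running N7, C2, C9, C5, and the two ends are not bonded in the starting structure.

Both paths do the same thing to this chain. C5-N7 forms, giving a ring of four atoms. C9-C5 drops to a single bond, C2-C9 rises to a double bond, and C2-N7 drops to a single bond. Written out for path 1: `C/[N:7]=[C:2](N)/[C:9](C)=[CH:5]/O>>C[N:7]1[C:2](N)=[C:9](C)[C@@H:5]1O`. The reacting atoms form a ring of four atoms at the transition state on each path. The two paths are one and the same reaction, with the product drawn in two ways. Path 1 ends at `C[C:9]1=[C:2](N)[N:7](C)[C@H:5]1O`, with a stereo descriptor at C5. Path 2 ends at `CC1=C(N)N(C)C1O`, where that centre is left undefined. The reaction gives both enantiomers, and any gap between the two paths' numbers comes only from the shapes of the structures computed, not from the hand or stereo mark drawn.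

What would one guess from the drawings alone? The forecaster reasoned that the reacting atoms carry the same neighbours in both paths and that the electronic character of the closure should therefore be identical. It reasoned that C5 is the only stereocentre this ring can hold. The forecaster concluded that the paths could differ only in how the hydroxyl group and the methyl group on nitrogen are oriented as the ring closes. Such a conformational choice was expected to shift the energy only slightly.

Now the transition states. A convention for what comes next: the bond orders are of Wiberg's kind, in the IAO basis and the charges are IAO charges, at B3LYP-D3(BJ)/def2-SVP. On geometry and charges, the two paths are about the same in the C5-N7 distance, the charge on C5 and the charge on N7, all at the transition state. On where the saddle point lies along the way, the transition state is central in both paths.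

Next the energies, and the convention for them: the level is ωB97M-V/def2-TZVP//B3LYP-D3(BJ)/def2-SVP in the gas phase and the energies are given in electronic energy, unless something else is named; a barrier is counted from the minimum at the reactant end of the path. On the barriers: the blind forecast that the two barriers would come out about the same holds: the barrier in electronic energy above the minimum at the reactant end of the path at ωB97M-V/def2-TZVP//B3LYP-D3(BJ)/def2-SVP in the gas phase on path 1, 36.9 kcal/mol, and that on path 2, 37.3 kcal/mol, are about the same. For the gap itself, the calculation gives that the barrier in electronic energy above the minimum at the reactant end of the path at ωB97M-V/def2-TZVP//B3LYP-D3(BJ)/def2-SVP in the gas phase of path 2 and that of path 1 lie 0.4 kcal/mol apart, which counts as about the same. As a check at the level of the geometry, the calculation gives a barrier on path 1 of 36.1 kcal/mol in electronic energy above the minimum at the reactant end of the path at B3LYP-D3(BJ)/def2-SVP in the gas phase. The counterpart there is a barrier on path 2 of 36.7 kcal/mol in electronic energy above the minimum at the reactant end of the path at B3LYP-D3(BJ)/def2-SVP in the gas phase.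

One thing worth keeping for the product side: by the calculation, the reaction energy in electronic energy between the minima at the two ends of the path at ωB97M-V/def2-TZVP//B3LYP-D3(BJ)/def2-SVP in the gas phase on path 2, 16.6 kcal/mol, is higher than that on path 1, 15.5 kcal/mol.

The verdict: path 1 and path 2 lie close, and as they are the same reaction there is no winner to name.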